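On seeing the two structures, the forecaster thought of a cycloaddition in which a three-atom unit closes onto a triple bond. In the drawn reaction `FC(F)(F)[C:6]#[N+:2][O-:7].COC(=O)[C:8]#[C:3]C(F)(F)F>>COC(=O)[c:8]1[c:6](C(F)(F)F)[n:2][o:7][c:3]1C(F)(F)F` the carbon C6 carries a trifluoromethyl group and is joined to the nitrogen N2, which bears the formal positive charge. The oxygen O7 sits at the end of that chain with the formal negative charge. In the other molecule the triple bond runs from C8, which carries the methyl ester group, to C3, which carries a second trifluoromethyl group. To fix the names, partner A is `[O-:7][N+:2]#[C:6]C(F)(F)F`, which bears N2, C6 and O7, and partner B is `COC(=O)[C:8]#[C:3]C(F)(F)F`, which bears C3 and C8. Two bonds form: C6-C8 is a new bond, and O7-C3 is a new bond. The product drawn is a ring of five atoms that holds the oxygen next to the nitrogen.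

The forecaster reasoned that both new bonds would be made in the same transition state. It reasoned that the trifluoromethyl group would pull electron density out of the three-atom unit. The triple bond was thought to be poor in electrons as well, since it carries an ester group and a trifluoromethyl group. The forecaster judged that this orbital match would be less than ideal. It nevertheless expected both molecules to be reactive in additions of this kind, and it expected the climb to the saddle point to be an easy one. The forecaster argued that carbon-carbon bonding between the two ends with the large orbital coefficients should run ahead of carbon-oxygen bonding, so that C6-C8 would be the shorter contact and O7-C3 the longer one. The forecaster expected a great release of energy on closing the ring. From this it inferred that the transition state should come early, with both forming bonds still long.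

The geometry of the saddle point comes before any energy. In the optimised structure the reacting atoms form a ring of five atoms, and along the path the bonds change in one stage. The carbon-carbon contact appears as C6-C8 at 2.25 Å at the transition state. The forecast of 2.20 Å for C6-C8 is 0.05 Å shorter than the calculated value and counts as a hit. For scale, the finished ring has C6-C8 at 1.44 Å at the product end of the path. The carbon-oxygen contact is found as O7-C3 at 2.29 Å at the transition state. On this second distance, the forecast of 2.42 Å for O7-C3 is 0.13 Å longer than the calculated value and counts as a hit. In the finished ring the same pair of atoms stands as O7-C3 at 1.33 Å at the product end of the path.

How far has the bonding come at this point? A convention is needed for the answer: by bond order is meant the Wiberg bond order in the IAO basis, by charge the IAO charge, at B3LYP-D3(BJ)/def2-SVP. The computed values are C6-C8 with a bond order of 0.25 at the transition state and O7-C3 with a bond order of 0.20. Expressed as progress, C6-C8 has made 21% of its change in bond order, and O7-C3 has made 17% of its change in bond order. On average the two forming bonds stand at 19% of their change in bond order. Within the triple bond, the calculation has C8-C3 with a bond order of 2.51. As for the place of the saddle point along the path, the blind forecast that the transition state would be early holds: the saddle point is early.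

The electron flow between the two molecules can be asked about next. In the orbital energies, the gap from the HOMO of partner A to the LUMO of partner B at B3LYP-D3(BJ)/def2-SVP, 6.2 eV, is smaller than the gap from the HOMO of partner B to the LUMO of partner A at B3LYP-D3(BJ)/def2-SVP, 7.4 eV. At the saddle point partner A has given up 0.04 e of charge at the transition state, and partner B has taken up 0.04 e of charge at the transition state.

The energies come now, under one convention: energies are given in enthalpy at ωB97M-V/def2-TZVP//B3LYP-D3(BJ)/def2-SVP in the gas phase, unless something else is named, and a barrier is counted from the separated molecules. The closing of the ring carries a reaction energy in enthalpy between the separate, relaxed molecules of the two sides at ωB97M-V/def2-TZVP//B3LYP-D3(BJ)/def2-SVP in the gas phase that comes to -89.9 kcal/mol. The climb can be split into the cost of bending each molecule and what the two bent molecules get back from each other: the 15.4 kcal/mol of electronic energy to distort partner A, the 6.7 kcal/mol of electronic energy to distort partner B and the electronic interaction energy of -16.1 kcal/mol between them add up to the barrier of 6.0 kcal/mol in electronic energy above the separated molecules at B3LYP-D3(BJ)/def2-SVP in the gas phase. Between the two costs, the electronic distortion energy of partner B at B3LYP-D3(BJ)/def2-SVP in the gas phase, 6.7 kcal/mol, is smaller than that of partner A, 15.4 kcal/mol. The surrounding medium is a further question, and going from the gas phase to a conductor-like polarizable continuum model of acetonitrile at B3LYP-D3(BJ)/def2-SVP, in electronic energy, raises the barrier, counted from the separated molecules, by 1.2 kcal/mol. What remains is the height of the saddle point itself, for which the calculation finds a barrier in enthalpy above the separated molecules at ωB97M-V/def2-TZVP//B3LYP-D3(BJ)/def2-SVP in the gas phase that comes to 10.3 kcal/mol. The blind forecast of 13.0 kcal/mol for the barrier in enthalpy above the separated molecules at ωB97M-V/def2-TZVP//B3LYP-D3(BJ)/def2-SVP in the gas phase lies 2.7 kcal/mol over the calculated value.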